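What the forecaster could see was the drawing, and what it could not see was any number from the calculation. The drawing shows the anion `[CH2:6]=[CH:4][CH2:7][O:8][CH-:3][c:1]1ncco1`. An oxazole ring carries, at C1, the ring carbon between oxygen and nitrogen, a carbon C3 with the negative charge. C3 is bonded to the ether oxygen O8, O8 to C7, C7 to C4, and C4 is joined to the end carbon C6 by a double bond. The other side of the arrow shows `[CH2:7]=[CH:4][CH2:6][C@@H:3]([O-:8])[c:1]1ncco1`. There the C6-C3 bond forms, C7-O8 breaks, C4-C7 rises to a double bond, C6-C4 drops to a single bond, and the charge stands on O8. The step drawn here, read from left to right, is a [2,3]-Wittig rearrangement. The atoms C3, O8, C7, C4 and C6 form a ring of five at the transition state, and the C3-C1 bond lies outside that ring.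

The forecaster reasoned that the oxazole ring would spread the charge of C3 through C1. That spreading should make C3 a weaker attacker than a carbanion with an alkyl group on it, and the forecaster expected this to raise the barrier. It reasoned that an alkoxide would be a better home for the charge than a carbanion, and that this pull should move the transition state toward the reactant. The forecaster argued that C7-O8 would have to stretch while C6-C3 formed across the ring, so both distances should be substantially developed. The forecaster concluded that cleavage would be roughly as advanced as bond formation, and it judged the transition state central. The forecaster guessed a figure for the barrier and a length for each of those two bonds.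

Now the saddle point itself. The optimised structure has a single imaginary frequency of 418i cm-1. C6-C3 makes up 0% of the stretching of the two forming and breaking bonds in the imaginary mode, and C7-O8 makes up 100% of the stretching of the two forming and breaking bonds in the imaginary mode.

Take the forming bond next. The path ends with C6-C3 at 1.61 Å at the product end of the path, and the saddle point shows C6-C3 at 2.89 Å at the transition state. The forecast of 2.20 Å for C6-C3 was 0.69 Å too short.

The breaking bond is the other half of the job. The path opens with C7-O8 at 1.41 Å at the reactant end of the path, and the saddle point shows C7-O8 at 1.72 Å at the transition state. The forecast of 1.95 Å for C7-O8 was 0.23 Å too long.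

Lengths are one measure, and bond orders are another. Charges are IAO charges and bond orders are Wiberg bond orders in the IAO basis, at B3LYP-D3(BJ)/def2-SVP. Across the ring the calculation has a bond order of 0.12 for C6-C3 at the transition state and a bond order of 0.62 for C7-O8. Along the three carbons come a bond order of 1.22 for C4-C7 and a bond order of 1.69 for C6-C4. On the anion side stand a bond order of 1.23 for O8-C3 and a bond order of 1.29 for C3-C1.

How far has each bond come? C6-C3 has covered 14% of the way to its product bond order, and C7-O8 has covered 38% of the way to its product bond order. At the transition state, C6-C3 is less advanced than C7-O8. Cleavage thus runs further ahead of bond formation than the forecaster guessed. The two forming and breaking bonds have made 26% of their change in bond order on average at the transition state, with a synchronicity of 0.54 at the transition state. The blind forecast that the transition state would be central does not hold: this is an early transition state.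

A chemist also wants to know where the charge sits along the way. For the anion carbon the calculation has a charge of -0.24 e on C3 at the reactant end of the path and a charge of -0.10 e on C3 at the transition state. The carbon parting from oxygen shows a charge of -0.02 e on C7 at the reactant end of the path and a charge of -0.15 e on C7 at the transition state. The oxygen itself carries a charge of -0.38 e on O8 at the reactant end of the path and a charge of -0.41 e on O8 at the transition state.

Then the energy, the figure a synthetic chemist looks for. Unless something else is named, an energy here is an electronic energy at ωB97M-V/def2-TZVP on geometries from B3LYP-D3(BJ)/def2-SVP in the gas phase, and a barrier is counted from the reactant at its lowest located minimum. Over the whole step the calculation gives a reaction energy of -20.8 kcal/mol in electronic energy between the separate, relaxed molecules of the two sides at ωB97M-V/def2-TZVP//B3LYP-D3(BJ)/def2-SVP in the gas phase.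

Two continuum surroundings come next, one for each solvent. Going from the gas phase to the SMD (solvation model based on density) continuum model of toluene at B3LYP-D3(BJ)/def2-SVP, in electronic energy, moves the barrier, counted from the reactant at its lowest located minimum, by 0.4 kcal/mol, which counts as about the same. Going from the gas phase to the SMD (solvation model based on density) continuum model of acetonitrile at B3LYP-D3(BJ)/def2-SVP, in electronic energy, raises the barrier, counted from the reactant at its lowest located minimum, by 1.3 kcal/mol.

Last comes the height of the climb, method by method. The barrier in electronic energy above the reactant at its lowest located minimum in the gas phase, always with the saddle point and the minima on both sides as optimised at B3LYP-D3(BJ)/def2-SVP, comes to 5.5 kcal/mol at B3LYP-D3(BJ)/def2-SVP, 6.3 kcal/mol at B3LYP/6-31G(d), 4.9 kcal/mol at B3LYP-D3(BJ)/def2-TZVP, 11.0 kcal/mol at ωB97X-D/def2-SVP and 11.8 kcal/mol at ωB97M-V/def2-TZVP. The blind forecast of 20.0 kcal/mol for the barrier in electronic energy above the reactant at its lowest located minimum at ωB97M-V/def2-TZVP//B3LYP-D3(BJ)/def2-SVP in the gas phase was 8.2 kcal/mol too high.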